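What could the forecaster see? It could see the structures and which bonds change, and it could see no number of the calculation. Here is the drawing, with labels on the reacting atoms: `c1(F)c2c([c:3]([Cl:1])c(F)n1)n(cn2)C/C=C1/C(OCc2ccccc2)=C(C(O1)=O)OCc1ccccc1.c1ccn[n-:8]1>>c1c(COC2=C(/C(OC2=O)=C/Cn2c3[c:3](c(F)nc(c3nc2)F)-[n:8]2cccn2)OCc2ccccc2)cccc1.[Cl-:1]`. In kind, the step is an attack by an anion on a halogen-bearing aromatic carbon. In the substrate C3 carries Cl1, and N8 is the negatively charged nitrogen of the pyrazolide. C3-N8 forms and C3-Cl1 breaks, which leaves chloride. In the product C3 carries the pyrazole ring through N8.

What can be reasoned from that alone? The forecaster reasoned that C3 was poorly placed relative to the pyridine-type nitrogen, since negative charge in the ring could not reach that nitrogen directly. Activation should then come mainly from the inductive pull of the two fluorines. The forecaster judged that the side chain on the imidazole nitrogen would hamper the approach and donate some electron density, and it expected both effects to raise the barrier. The forecaster assumed the pyrazolide would stay a strong nucleophile in the gas phase, but it thought the anion less aggressive than a localised one. The forecaster guessed one figure for the barrier from these points. It expected a stretched C3-Cl1 in the transition state, since poor stabilisation of the ring charge would call for chloride departure to help carry it. It expected C3-N8 to be well advanced there, but clearly longer than its final length.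

Each of these claims needs a number, and each number needs a stated origin. The origin of both geometries and energies is a neural network potential named OrbMol v2. Gas-phase free energy (298 K and 1 atm, low modes treated after Grimme) is meant, counted from the partners' complex.

How high is the step, then? The calculation returns a barrier of 26.7 kcal/mol. The blind forecast of 22.0 kcal/mol for the barrier was 4.7 kcal/mol too low. What separates the two sides of the step in energy? The answer is a -24.2 kcal/mol reaction energy, between the minima at either end, the products staying together as one complex. Just one starting arrangement and conformer of the partners was followed.

Next, the saddle point itself, where a scale for the bonds has to be named. GFN2-xTB yielded both the charges and the Wiberg bond orders. On that scale the structure has a bond order of 0.50 for C3-N8 at the saddle point and a bond order of 0.88 for C3-Cl1. Which way has charge moved between the partners? The pyrazolide has given up electron density at the transition state, and the substrate has taken up electron density at the saddle point.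

What of the lengths? Take the bond that forms: the product has C3-N8 measuring 1.42 Å at the product end, and the saddle point has C3-N8 measuring 1.85 Å at the saddle. The forecast of 1.85 Å for C3-N8 came out right to the printed digit. Now the bond that breaks: the reactant has a C3-Cl1 length of 1.72 Å at the reactant end, and the saddle point has C3-Cl1 at 1.82 Å in the transition structure. The guess of 2.10 Å for C3-Cl1 was 0.28 Å too long. The potential approximates ωB97M-V in def2-TZVPD. The energy of the saddle point was lowered by three tenths of a kcal/mol, to agree with DFT on steps of this kind.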